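Notes to self, the step to keep in my head: `COc1ccc([CH:5]=[N+:7]=[N-:2])cc1.C[C:9]#[C:1]C(F)F>>COc1ccc([C@H:5]2[N:7]=[N:2][C:9](C)=[C:1]2C(F)F)cc1`. The forecaster reasoned that C5 should be the nucleophilic end of the dipole. It expected the para-methoxyphenyl group to feed electron density into that carbon and to raise the occupied frontier orbital of the dipole. The forecaster thought that the difluoromethyl group on C1 should draw density inductively from the alkyne and polarize it. It pictured the alkyne as a mild electron acceptor, and it expected the mildly donating methyl group on C9 to sit at the nitrogen end.

The step drawn here, read from left to right, is a 1,3-dipolar cycloaddition of a diazo compound to an alkyne. Partner A is `COc1ccc([CH:5]=[N+:7]=[N-:2])cc1`, which bears N2, C5 and N7, and partner B is `C[C:9]#[C:1]C(F)F`, which bears C1 and C9.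

Now what the drawing alone gives me. In partner A the aryl ring carries a methoxy group para to the diazo carbon C5, and C5 also carries one hydrogen. In partner B the triple bond C1-C9 has the difluoromethyl group on C1 and the methyl group on C9. Two bonds form, C5-C1 and N2-C9. C5-N7 drops to a single bond, and C1-C9 is a double bond on the right of the arrow. The new ring holds five atoms: C5, N7, N2, C9 and C1.

Back to the forecaster's line of thought. The forecaster argued that nucleophilic C5 meeting the carbon with the withdrawing group should make C5-C1 the leading interaction, though it was probably mistaken to treat C1 as the electrophilic end, which in such an alkyne is usually the far carbon, C9. It expected C5-C1 to be clearly shorter than N2-C9 at the transition state, with the nitrogen end lagging.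

The barrier came next in its reasoning. The forecaster reasoned that the donor aryl and the acceptor on the alkyne should lower the frontier gap. It thought that the aryl should also delocalize and stabilize the dipole. It assumed that the two substituents of the internal alkyne would bring some cost, and that counting from a van der Waals complex would add to the barrier. The forecaster concluded with a single figure for the electronic barrier. It judged that a strongly exothermic reaction with long forming bonds and little pyramidalization at C5 should have an early transition state.

Now the calculation, with the convention for energies up front: the level is ωB97M-V/def2-TZVP//B3LYP-D3(BJ)/def2-SVP in the gas phase, the energies are given in electronic energy and a barrier is counted from the complex of the two partners, unless something else is named. A note on terms for later: the bond orders are of Wiberg's kind, in the IAO basis and the charges are IAO charges, at B3LYP-D3(BJ)/def2-SVP. The path runs in one stage, and the saddle point on that path has a single imaginary frequency of 401i cm-1. Across the whole step the calculation has a reaction energy that comes to -49.8 kcal/mol in electronic energy between the minima at the two ends of the path at ωB97M-V/def2-TZVP//B3LYP-D3(BJ)/def2-SVP in the gas phase.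

Does the medium move the climb? At B3LYP-D3(BJ)/def2-SVP, in electronic energy, the SMD (solvation model based on density) continuum model of acetonitrile in place of the gas phase moves the barrier, counted from the complex of the two partners, by 0.4 kcal/mol: the two values count as about the same. For the other medium tried, at B3LYP-D3(BJ)/def2-SVP, in electronic energy, the SMD (solvation model based on density) continuum model of toluene in place of the gas phase moves the barrier, counted from the complex of the two partners, by 0.1 kcal/mol: the two values count as about the same.

Now the height of the climb across the methods. One set of structures, the saddle point and the minima on both sides as optimised at B3LYP-D3(BJ)/def2-SVP, gives a barrier in electronic energy above the complex of the two partners in the gas phase of 16.9 kcal/mol at B3LYP-D3(BJ)/def2-SVP, 17.7 kcal/mol at B3LYP-D3(BJ)/def2-TZVP, 17.9 kcal/mol at M06-2X/6-31G(d), 19.7 kcal/mol at ωB97X-D/6-311+G(d,p) and 18.6 kcal/mol at ωB97M-V/def2-TZVP. The blind forecast of 16.0 kcal/mol for the barrier in electronic energy above the complex of the two partners at ωB97M-V/def2-TZVP//B3LYP-D3(BJ)/def2-SVP in the gas phase lies 2.6 kcal/mol under the calculated value.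

On to the geometry of the saddle point, taking the carbon-carbon contact to begin with. The optimised structure has C5-C1 measuring 2.25 Å at the transition state. The forecast of 2.20 Å for C5-C1 is 0.05 Å shorter than the calculated value and counts as a hit. At the nitrogen end, the same structure has N2-C9 measuring 2.30 Å. The forecast of 2.50 Å for N2-C9 is 0.20 Å longer than the calculated value. For reference, the finished ring has C5-C1 measuring 1.50 Å at the product end of the path and N2-C9 measuring 1.44 Å.

The motion over the saddle point is worth a line too: of the stretching of the two forming bonds in the imaginary mode, C5-C1 makes up 54%, and the remaining part is this: of the stretching of the two forming bonds in the imaginary mode, N2-C9 makes up 46%. For the pair, the calculation has a synchronicity of 0.92 at the transition state.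

Next the bonds themselves. The bond order of C5-C1 at the transition state, 0.27, and that of N2-C9, 0.25, are about the same. The three bonds of the old multiple-bond framework stand at the saddle point with C5-N7 with a bond order of 1.28 at the transition state, C1-C9 with a bond order of 2.48 and N7-N2 with a bond order of 2.27.

How far along is the whole event? C5-C1 has made 28% of its change in bond order, and N2-C9 has made 24% of its change in bond order. On average the two forming bonds stand at 26% of their change in bond order. The blind forecast that the transition state would be early holds: this is an early transition state.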